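What could the forecaster see? It had the drawn structures and the list of bonds that change. It had no number from any calculation. The structures are these: `c1cc(Cn2c(c[c:1]([O:5][C:7]([CH:6]=[CH2:4])(C)C)[cH:9]c2=O)CCCC)ccc1-c1c(cccc1)C(O)=O>>c1cc(ccc1CN1C(=C[C:1](=[O:5])[C@H:9](C1=O)[CH2:4][CH:6]=[C:7](C)C)CCCC)-c1c(cccc1)C(O)=O`. As drawn, the step is the Claisen rearrangement of an allyl aryl ether.

The ring of the reactant holds six atoms, one of them nitrogen. O5 sits on the ring carbon C1 and joins it to C7. C7 bears two methyl groups and the vinyl unit of C6 and C4. C9 is the ring carbon beside C1, with one hydrogen in the reactant. As drawn, C4-C9 forms and C7-O5 breaks. O5-C1 becomes double, and so does C6-C7. C4-C6 turns into a single bond.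

What has to be known? Three things: how high the barrier is, and how long each of the two changing bonds is at the transition state. Can structures alone answer that? For the barrier, the forecaster reasoned that the pyridone ring would give up only modest stabilization. It argued that C9 should be electron-rich and that it should be a good nucleophile toward C4. It judged that the two methyl groups on C7 should weaken the carbon-oxygen bond and lower the barrier. For the lengths, the forecaster pictured a dissociative transition state. It reasoned that the tertiary centre would let C7-O5 stretch well ahead of bond making. It expected C4-C9 to remain long, since the ring carbon should be a reluctant partner until the oxygen had largely departed.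

Each of those claims now needs a number. Barriers count from the minimum at the start of the path, as gas-phase electronic energy. The neural network potential OrbMol v2 supplied the energies and geometries.

How high is the climb? The calculation shows a 29.0 kcal/mol barrier. The blind forecast of 29.0 kcal/mol for the barrier is exactly the calculated value. The step as a whole comes with a -5.7 kcal/mol reaction energy between the two end minima. The path started from a single starting conformer.

Now the bond that forms. The optimised structures have C4-C9 of length 1.56 Å at the end of the path and C4-C9 at 2.25 Å at the transition state. The forecast of 2.45 Å for C4-C9 is 0.20 Å longer than the calculated value.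

A length is one measure, and a sceptic wants a second. GFN2-xTB supplied the Wiberg bond orders. On that measure the saddle point has C4-C9 with a bond order of 0.30 in the transition state. The reacting bonds at C1 appear as O5-C1 with a bond order of 1.41 and C1-C9 with a bond order of 1.28. The chain of C4, C6 and C7 shows C4-C6 with a bond order of 1.55 and C6-C7 with a bond order of 1.35.

That leaves the bond that breaks. Here the saddle point has C7-O5 with a bond order of 0.32. Its length needs both pictures: the calculation yields C7-O5 measuring 1.45 Å at the path's start and C7-O5 at 2.04 Å at the saddle point. The guess of 2.30 Å for C7-O5 is 0.26 Å longer than the calculated value. The potential was trained to match ωB97M-V in def2-TZVPD. A correction fitted to DFT on like steps lowered the energy of the saddle point by three tenths of a kcal/mol.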